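On seeing `c1(=O)c(c(c1=O)N1CCC(CC1)CCC1CCNCC1)N[C@H]([C@@]([NH2+:2]CCC)(OC)[O-:3])CS.c1[c:4](=[O:7])[nH:8]ccc1>>N(c1c(c(=O)c1=O)N1CCC(CC1)CCC1CCNCC1)[C@@H](CS)[C@]([NH:2]CCC)([OH:3])OC.[n:8]1cccc[c:4]1[OH:7]`, the forecaster thought that the separated charges on neighbouring atoms should make the substrate very high in energy in the gas phase. What do the drawn structures fix for certain? The substrate carries its negative charge on O3 and its positive charge on N2, and both atoms sit on one carbon. The pyridone bears H8 on N8. Two bonds form, O3-H8 and H2-O7, and two break, N2-H2 and N8-H8. The step is a proton relay through 2-pyridone which converts a zwitterionic tetrahedral adduct into the neutral form.

The forecaster reasoned that the alkoxide oxygen O3 should be a very strong base and that the ammonium next to it should be a fair acid. It expected a shallow reactant minimum. The forecaster assumed that the partners should need little reorganisation. It reasoned that both points should keep the barrier down. The forecaster judged that O3 should be the most eager partner and that H8 should sit nearer O3 than N8 in the transition structure. It expected N2-H2 to be clearly stretched there because the ammonium hydrogen should be pulled but not released.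

Three things have to be known to test that reasoning: the height of the barrier, and the O3-H8 and N2-H2 distances at the transition state.

Behind the structures and energies stands OrbMol v2, a neural network potential. Gas-phase free energy (Grimme's treatment of low modes, 1 atm and 298 K) is meant, measured from the starting minimum; at the reactant end the molecules form a single complex.

What is the barrier, then? The calculation returns a 1.5 kcal/mol barrier. The blind guess of 3.0 kcal/mol for the barrier was 1.5 kcal/mol too high. And how do the two sides compare? The step carries a reaction energy that comes to -1.6 kcal/mol between the path's two minima, with the products together as one complex. Just one starting arrangement and conformer of the partners was followed.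

Now the geometry. What has to be known about H8 is where it stands between N8 and O3. The two outer pictures frame that question: the reactant shows N8-H8 measuring 1.05 Å at the path's start, and the product shows an O3-H8 length of 0.99 Å at the path's end. Between these two pictures the computed structure has N8-H8 of length 1.33 Å in the transition structure and an O3-H8 distance of 1.16 Å at the saddle. The forecast of 1.12 Å for O3-H8 turned out 0.04 Å too short.

Distances alone leave open how much of each bond is present. The bond orders are of Wiberg's kind, taken from GFN2-xTB. What, then, is the state of the two bonds to H8? The computed values are a bond order of 0.49 for O3-H8 in the transition state and a bond order of 0.38 for N8-H8. What of the bond between O7 and C4, on the oxygen that has to receive H2? That bond shows a bond order of 1.39 for O7-C4.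

That leaves H2, which sits on N2 in the reactant and on O7 in the product. Those two pictures show N2-H2 measuring 1.04 Å at the reactant end and an H2-O7 distance of 1.00 Å in the path's last minimum. What do the bond orders say of H2 between them? They come to a bond order of 0.18 for H2-O7 in the transition state and a bond order of 0.70 for N2-H2. And the distances that go with those bond orders? H2 stands at an H2-O7 distance of 1.51 Å at the saddle and an N2-H2 distance of 1.10 Å at the saddle point. The guess of 1.18 Å for N2-H2 ended up 0.08 Å too long. The potential approximates ωB97M-V with def2-TZVPD. A correction fitted to DFT on related steps lowered the energy of the saddle point by three tenths of a kcal/mol.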